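Question: for the rearrangement `O=[N+]([O-])c1ccc[c:1]([N+:6]#[C-:9])c1>>O=[N+]([O-])c1ccc[c:1]([C:9]#[N:6])c1`, what does "the barrier" mean, and which numbers can be quoted for it?

Answer. The reactant `[C-:9]#[N+:6][c:1]1cccc([N+](=O)[O-])c1` is a benzene ring with two substituents. C1 is a ring carbon, and it carries the isocyano group through its nitrogen N6, which is drawn with a positive formal charge. N6 is triply bonded to the terminal carbon C9, which is drawn with a negative formal charge and has no other neighbour. A nitro group sits on the ring carbon that is two positions removed from C1, so the two substituents are meta to each other. In the product `[N:6]#[C:9][c:1]1cccc([N+](=O)[O-])c1` the same two-atom unit is attached the other way round. C9 is now bonded to C1, N6 is the terminal atom, and the formal charges of the unit are gone. Two bonds change in this one step: C1-C9 forms and C1-N6 breaks. The triple bond between N6 and C9 is drawn the same on both sides, and the nitro group and the ring are untouched.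

How high is the saddle point between these two minima, and does the answer depend on the method that evaluates the energy on fixed geometries?

An energy needs a convention, and for this answer the level is ωB97M-V/def2-TZVP//B3LYP-D3(BJ)/def2-SVP in the gas phase and the energies are given in electronic energy, unless something else is named; a barrier is counted from the reactant at its lowest located minimum. Under that convention the calculation finds a barrier in electronic energy above the reactant at its lowest located minimum at ωB97M-V/def2-TZVP//B3LYP-D3(BJ)/def2-SVP in the gas phase that comes to 37.3 kcal/mol.

The same three structures can be re-evaluated with other methods. Set side by side, the barrier in electronic energy above the reactant at its lowest located minimum in the gas phase, always with the saddle point and the minima on both sides as optimised at B3LYP-D3(BJ)/def2-SVP, comes to 42.4 kcal/mol at B3LYP-D3(BJ)/def2-SVP, 38.6 kcal/mol at M06-2X/6-31G(d), 38.6 kcal/mol at ωB97X-D/6-311+G(d,p), 42.4 kcal/mol at ωB97X-D/def2-SVP and 37.3 kcal/mol at ωB97M-V/def2-TZVP.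

Each value can also be stated as a shift against the method that produced the geometries. For one of them, going from B3LYP-D3(BJ)/def2-SVP to M06-2X/6-31G(d)//B3LYP-D3(BJ)/def2-SVP, in electronic energy in the gas phase, lowers the barrier, counted from the reactant at its lowest located minimum, by 3.8 kcal/mol. Next, going from B3LYP-D3(BJ)/def2-SVP to ωB97X-D/6-311+G(d,p)//B3LYP-D3(BJ)/def2-SVP, in electronic energy in the gas phase, lowers the barrier, counted from the reactant at its lowest located minimum, by 3.8 kcal/mol. Finally, going from B3LYP-D3(BJ)/def2-SVP to ωB97X-D/def2-SVP//B3LYP-D3(BJ)/def2-SVP, in electronic energy in the gas phase, moves the barrier, counted from the reactant at its lowest located minimum, by 0.1 kcal/mol, which counts as about the same.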